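`O=c1o[cH:2][c:9](-c2ccccc2)[cH:8][cH:3]1.Cl[C:7]#[CH:5]>>O=C1O[C@H:2]2[C:9](c3ccccc3)=[CH:8][C@@H:3]1[CH:5]=[C:7]2Cl`

`O=c1o[cH:2][c:9](-c2ccccc2)[cH:8][cH:3]1.[CH:5]#[CH:7]>>O=C1O[C@H:2]2[C:9](c3ccccc3)=[CH:8][C@@H:3]1[CH:5]=[CH:7]2`

The two reactions shown share their class: either one, taken from left to right as drawn, is a Diels-Alder reaction of a 2-pyrone with an alkyne.

The chloro member and the hydrogen member differ in one group, the one on C7: a chlorine atom in the chloro member, a hydrogen atom in the hydrogen member. That group stands on C7 on both sides of the reaction, and C7 is itself an atom whose bonds change: on the left-hand side it is one end of the alkyne, on the right-hand side a ring carbon bonded to C2. The left-hand side of each reaction holds two separate molecules: a pyrone with a phenyl group on C9, its ring running through C2, C9, C8 and C3, the carbonyl carbon and the ring oxygen, and an alkyne with the triple bond C5-C7. The right-hand side holds one bridged bicyclic molecule. In both reactions it has two bonds that the left-hand side lacks, C3-C5 and C2-C7, and C5 and C7 span C3 and C2 as a two-carbon bridge. No bond is gone: each pair of atoms bonded on the left-hand side is still bonded on the right-hand side. Written with alternating bonds, the pyrone has double bonds at C9-C2 and C3-C8 and a single bond at C8-C9; on the right-hand side C9-C2 and C3-C8 are single bonds and C8-C9 is a double bond. C5-C7, triple on the left-hand side, is double on the right-hand side.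

The same structures, those optimised at B3LYP-D3(BJ)/def2-SVP, are used at both levels; reaction energies are ranked with their signs, the more negative being the lower, and not ranked at 1.0 kcal/mol or less apart; both reaction energies are defined alike: the difference between the separate, relaxed molecules of the two sides, with the left-hand side subtracted; neither the kind of energy nor the medium changes: each number is an electronic reaction energy in the gas phase.

The reaction energies at B3LYP-D3(BJ)/def2-SVP are -45.3 kcal/mol (the chloro member) and -40.3 kcal/mol (the hydrogen member); the chloro member's reaction energy is the lower of the two, by 5.0 kcal/mol.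

At B3LYP-D3(BJ)/def2-TZVP the chloro member shows a reaction energy of -39.3 kcal/mol, the hydrogen member one of -34.1 kcal/mol: the chloro member is lower in reaction energy by 5.2 kcal/mol.

The difference, the hydrogen member's reaction energy less the chloro member's, is itself a reaction energy: that of a formal exchange, the hydrogen member's reaction run forwards and the chloro member's run backwards.

On going from B3LYP-D3(BJ)/def2-SVP to B3LYP-D3(BJ)/def2-TZVP the reaction energy of the chloro member shifts by +6.0 kcal/mol, the one of the hydrogen member by +6.2 kcal/mol; with its sign, the difference is +5.0 kcal/mol before and +5.2 kcal/mol after the change, 0.2 kcal/mol apart.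

From 320 reactions of this class 550 pairs were formed and counted: one reaction energy shifts by 7.0 kcal/mol and a pair's difference by 0.6 kcal/mol (median sizes); in eight pairs out of ten the difference changes by 1.0 kcal/mol at most; for the 430 pairs that can be ranked at B3LYP-D3(BJ)/def2-SVP, the ranking at B3LYP-D3(BJ)/def2-TZVP is the same in 391, reversed in none and too close to call in 39; this pair was itself counted for the class.

In the case of one more pair from this class, no correction is applied: the difference at B3LYP-D3(BJ)/def2-SVP is taken over at B3LYP-D3(BJ)/def2-TZVP, and eight times out of ten that misses by 1.0 kcal/mol or less; the ranking is kept in 391 of 430 ranked pairs; single reaction energies are shifted at least twice as much, 7.0 kcal/mol against 0.6 kcal/mol in the median; the accuracy of either level is not what these counts test.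

This pair: a change of 0.2 kcal/mol in the difference, within the 1.0 kcal/mol that covers eight pairs in ten; at B3LYP-D3(BJ)/def2-SVP as at B3LYP-D3(BJ)/def2-TZVP, the lower reaction energy belongs to the chloro member.

How often such an estimate holds was counted on some computed cases of the class; for further cases it may hold less often.

On the same geometries the more reliable ωB97M-V/def2-TZVP gives reaction energies of -47.3 kcal/mol for the chloro member and -41.7 kcal/mol for the hydrogen member.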